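I start with what is drawn. The reactant is `C[c:1]1[n:2][cH:8][cH:6][o:3]1`, a five-membered ring. C1 carries a methyl group and sits between N2 and O3. C8 is bonded to N2 and to C6, and it bears one hydrogen of its own. C6 is bonded to O3 and carries H6. The products are `C[C:1]#[N:2]` and `[CH2:8]=[C:6]=[O:3]`. I check what that demands. C1-O3 breaks. N2-C8 breaks. That cuts the ring into two fragments. C1 and N2 keep the methyl group and leave as one molecule. C8, C6 and O3 leave as the other. But H6 has to change carbon. C6-H6 breaks and C8-H6 forms. I write the whole thing once with labels: `C[c:1]1[n:2][cH:8][cH:6][o:3]1>>C[C:1]#[N:2].[CH2:8]=[C:6]=[O:3]`.

Now the forecast made from the structures alone. The forecaster reasoned that the delocalised ring would have to be paid for on opening. It reasoned that two strong ring bonds break and that the fragments should lie high above the heterocycle, so the transition state should sit close to the product side. The forecaster thought the methyl group could give only weak help at C1, and it expected nothing in the ring to ease the hydrogen transfer. On sequence, the forecaster expected the ring to open ahead of any movement of the hydrogen. Within the hydrogen shift it expected the old bond to lengthen ahead of the new one, since the hydrogen would have to leave C6 to come within reach of C8. The forecaster concluded that ring opening and hydrogen shift would be separated along one path, so the path should run in two stages through one transition state.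

Now I walk the path. I fix my conventions before any number: energies are given in electronic energy at B3LYP-D3(BJ)/def2-SVP in the gas phase, unless something else is named, and a barrier is counted from the minimum at the reactant end of the path. Also, bond orders are Wiberg bond orders in the IAO basis and charges are IAO charges.

I stop at a point near the reactant end. I look at the two ring bonds and at where H6 sits. 25% into the stretch of the path in which the bonds change, the electronic energy at B3LYP-D3(BJ)/def2-SVP in the gas phase stands at 41.0 kcal/mol above the minimum at the reactant end of the path; C8-H6 is 2.17 Å long (bond order 0.00), C6-H6 is 1.11 Å long (0.91), C1-O3 is 2.22 Å long (0.35), N2-C8 is 1.37 Å long (1.19).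

Which ring bond goes ahead of the other? The computed path settles it: along the path C1-O3 changes before N2-C8. And the hydrogen relative to the second ring bond? Here along the path N2-C8 changes before C8-H6, and along the path C6-H6 lags behind N2-C8.

Next I want the top. Where does it lie? In the calculation, the transition state comes at 83% of the stretch of the path in which the bonds change. I look at that point, again at all four bonds, with my eye on H6 between its two carbons. 83% into the stretch of the path in which the bonds change, the electronic energy at B3LYP-D3(BJ)/def2-SVP in the gas phase stands at 89.0 kcal/mol above the minimum at the reactant end of the path; C8-H6 is 1.65 Å long (bond order 0.23), C6-H6 is 1.21 Å long (0.62), C1-O3 is 2.94 Å long (0.03), N2-C8 is 2.18 Å long (0.23).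

I name the climb. The path has an 89.0 kcal/mol barrier in electronic energy above the minimum at the reactant end of the path at B3LYP-D3(BJ)/def2-SVP in the gas phase. A second level on the same geometry gives an 88.6 kcal/mol barrier in electronic energy above the minimum at the reactant end of the path at ωB97M-V/def2-TZVP//B3LYP-D3(BJ)/def2-SVP in the gas phase.

Now the verdicts, one at a time. On the height: the blind forecast of 82.0 kcal/mol for the barrier in electronic energy above the minimum at the reactant end of the path at B3LYP-D3(BJ)/def2-SVP in the gas phase came out 7.0 kcal/mol too low. The blind forecast that the transition state would be late holds: judged by how far the bond changes have come, the transition state is late. As for the course of the path as a whole, the forecast that the path would run in two stages holds: the path runs in two stages through a single transition state, with no minimum between them. That leaves the two bonds to H6, where the forecast that C6-H6 would change before C8-H6 along the path does not hold: along the path C6-H6 and C8-H6 change together.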